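In `C[N:8]([CH3:1])[CH2:3]C#N>>C[N+:8]([CH2-:1])=[CH:3]C#N.[H][H]`, the cyano group sits on the methylene carbon C3, and the amine nitrogen N8 stands next to both reacting carbons, C3 and the methyl carbon C1; a further methyl group completes the three substituents on N8. The steps classed with this one are steps that start from one molecule, taken from two public data sets and computed anew; they share one pattern of bonds with it: a hydrogen-hydrogen bond forms, two carbon-hydrogen bonds break and a carbon-nitrogen single bond becomes a double bond. In the steps of one class the same bonds change and the same ones share an atom; the members have at most 7 non-hydrogen atoms. The reactant is one neutral molecule with no ring and no formal charge. H1 is one of the three hydrogens on C1 and H3 one of the two on C3, so these two atoms are linked through C1, N8 and C3, four bonds apart in the drawing. In the step the C1-H1 bond breaks, the C3-H3 bond breaks and the H1-H3 bond forms, which yields molecular hydrogen as a separate product. The other product is drawn with a double bond between N8 and C3, a formal positive charge on N8 and a formal negative charge on C1, and it is neutral overall. C1 now bears two hydrogens, and C3 one hydrogen beside the cyano group. Measured from the minimum at the reactant end of the path, the two barriers share one level, B3LYP-D3(BJ)/def2-SVP in the gas phase, which also gave geometries and harmonic frequencies; in this class one molecule passes through the saddle point. Vibrations keep half a quantum each even at absolute zero: the zero-point energy; its change on the way to the saddle point goes into the barrier. The electronic barrier of this step, 61.2 kcal/mol, becomes 56.3 kcal/mol with zero-point energy: the correction amounts to -4.9 kcal/mol. In the 40 steps counted for this class the median correction is -6.0 kcal/mol, four in five from -6.4 kcal/mol to -5.3 kcal/mol; this step's correction lies over that range. To estimate a further step of this class, take 6.0 kcal/mol off its electronic barrier and expect to be within 0.7 kcal/mol, as for at least four in five counted steps. The rule's answer for this step is 55.2 kcal/mol, the calculated barrier 56.3 kcal/mol; they part by 1.1 kcal/mol: outside the margin. B3LYP-D3(BJ)/def2-SVP puts this step's electronic barrier too low: on the same geometries ωB97M-V/def2-TZVP gives 68.7 kcal/mol.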